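Bonds to make and break in `C1C[C:1]([CH3:6])=[C:3]([N-:5][N+:9]#[C:2]C2OCCO2)C1>>C1C[C:1](=[CH2:6])/[C:3](=[N:5]\[N:9]=[CH:2]\C2OCCO2)C1`: H6-C2 forms, H6-C6 breaks. As drawn, from left to right, this step is a [1,6] shift of hydrogen from a methyl group, cis to the dipole on the far carbon of the vinyl group, to the nitrile carbon of an N-vinyl nitrile imine, giving an azine. This shift is one of two rival steps of this nitrile imine, and this calculation does not show it to beat the other, ring closure to a 4H-pyrazole.

Reading the drawing first. C6 is the methyl carbon on C1, and C1 and C3 both belong to a five-membered carbocycle. C3 carries N5, N5 carries N9, and N9 is tied to C2, which bears a second five-membered ring, the one with two oxygens. N5 is drawn negative and N9 positive in `[CH3:6][C:1]1=[C:3]([N-:5][N+:9]#[C:2]C2OCCO2)CCC1`. H6 has to travel from C6 to C2, and the bonds between them are redrawn. C6-C1 rises to a double bond, C1-C3 drops to a single bond, and C3-N5 rises to a double bond. N9-C2 is drawn triple on the left and double on the right. The product `[CH2:6]=[C:1]1CCC/[C:3]1=[N:5]/[N:9]=[CH:2]/C1OCCO1` is drawn neutral, with a methylene end on C1 and both rings still in place.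

The saddle point and the minima on both sides were optimised at B3LYP-D3(BJ)/def2-SVP in the gas phase. Every other level below is a single point on those geometries. Open questions for my notes: how high is the barrier for moving H6 from C6 to C2, what is the reaction energy, and how far do these numbers differ from level to level?

Unless something else is named, an energy here is an electronic energy at B3LYP-D3(BJ)/def2-SVP in the gas phase and a barrier is counted from the reactant at its lowest located minimum. For this step the calculation gives a barrier that comes to 27.0 kcal/mol in electronic energy above the reactant at its lowest located minimum at B3LYP-D3(BJ)/def2-SVP in the gas phase. The two ends of the step are separated by a -19.5 kcal/mol reaction energy in electronic energy between the reactant and the product, each at its lowest located minimum at B3LYP-D3(BJ)/def2-SVP in the gas phase.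

Now the basis set. B3LYP-D3(BJ)/6-31G(d) keeps the functional and swaps the basis set, and its single points yield a barrier that comes to 26.3 kcal/mol in electronic energy above the reactant at its lowest located minimum at B3LYP-D3(BJ)/6-31G(d)//B3LYP-D3(BJ)/def2-SVP in the gas phase. Those same single points come with a -21.1 kcal/mol reaction energy in electronic energy between the reactant and the product, each at its lowest located minimum at B3LYP-D3(BJ)/6-31G(d)//B3LYP-D3(BJ)/def2-SVP in the gas phase. In electronic energy in the gas phase, the change from B3LYP-D3(BJ)/def2-SVP to B3LYP-D3(BJ)/6-31G(d)//B3LYP-D3(BJ)/def2-SVP moves the barrier, counted from the reactant at its lowest located minimum, by 0.7 kcal/mol: the two values count as about the same.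

Next on my list, on that basis set, is B3LYP/6-31G(d), which has a barrier that comes to 30.5 kcal/mol in electronic energy above the reactant at its lowest located minimum at B3LYP/6-31G(d)//B3LYP-D3(BJ)/def2-SVP in the gas phase. Its energies for the two ends make a -20.5 kcal/mol reaction energy in electronic energy between the reactant and the product, each at its lowest located minimum at B3LYP/6-31G(d)//B3LYP-D3(BJ)/def2-SVP in the gas phase. In electronic energy in the gas phase, the change from B3LYP-D3(BJ)/def2-SVP to B3LYP/6-31G(d)//B3LYP-D3(BJ)/def2-SVP raises the barrier, counted from the reactant at its lowest located minimum, by 3.5 kcal/mol.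

Then another functional on that basis set: M06-2X/6-31G(d) brings a barrier that comes to 28.2 kcal/mol in electronic energy above the reactant at its lowest located minimum at M06-2X/6-31G(d)//B3LYP-D3(BJ)/def2-SVP in the gas phase. For the two ends it brings a -23.2 kcal/mol reaction energy in electronic energy between the reactant and the product, each at its lowest located minimum at M06-2X/6-31G(d)//B3LYP-D3(BJ)/def2-SVP in the gas phase. In electronic energy in the gas phase, the change from B3LYP-D3(BJ)/def2-SVP to M06-2X/6-31G(d)//B3LYP-D3(BJ)/def2-SVP raises the barrier, counted from the reactant at its lowest located minimum, by 1.2 kcal/mol.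

The last entry has its own functional and its own basis set. ωB97X-D/6-311+G(d,p) delivers a barrier that comes to 26.8 kcal/mol in electronic energy above the reactant at its lowest located minimum at ωB97X-D/6-311+G(d,p)//B3LYP-D3(BJ)/def2-SVP in the gas phase. The two ends there stand at a -24.9 kcal/mol reaction energy in electronic energy between the reactant and the product, each at its lowest located minimum at ωB97X-D/6-311+G(d,p)//B3LYP-D3(BJ)/def2-SVP in the gas phase. In electronic energy in the gas phase, the change from B3LYP-D3(BJ)/def2-SVP to ωB97X-D/6-311+G(d,p)//B3LYP-D3(BJ)/def2-SVP moves the barrier, counted from the reactant at its lowest located minimum, by 0.2 kcal/mol: the two values count as about the same.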